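`[CH:9]#[N+:5][NH-:3].CC(=O)O[C:6]1=[CH:8]CCC1`

Two bonds have to be made in this step, C9-C8 and N3-C6, and none has to be broken outright. The partners are `[CH:9]#[N+:5][NH-:3]`, a three-atom chain running C9, N5, N3 with a formal positive charge on N5 and a formal negative charge on N3, and `CC(=O)O[C:6]1=[CH:8]CCC1`, a five-membered carbocycle whose double bond joins C6, which bears the acetoxy group, to C8, which bears a hydrogen. As drawn, C8-C6 drops to a single bond. The triple bond between C9 and N5 becomes a double bond in the drawing. The product `CC(=O)O[C@:6]12CCC[C@H:8]1[CH:9]=[N:5][NH:3]2` holds two fused five-membered rings that share the bond between C6 and C8. At the saddle point the reacting atoms form a ring of five atoms: C9, N5, N3, C6 and C8.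

The saddle point and the minima on both sides were optimised at B3LYP-D3(BJ)/def2-SVP in the gas phase; every other level enters as a single point on those structures. Three questions are open. How high is the barrier at the geometry's own level? What does each of the other levels give for it? By how much does each differ from the geometry's own level?

A convention comes before any value: energies are given in electronic energy at B3LYP-D3(BJ)/def2-SVP in the gas phase, unless something else is named, and a barrier is counted from the separated molecules. For the barrier of this cycloaddition, on the geometries optimised at B3LYP-D3(BJ)/def2-SVP, the saddle point's and those of the minima on both sides, the barrier in electronic energy above the separated molecules in the gas phase comes to 2.5 kcal/mol at B3LYP-D3(BJ)/def2-SVP, 4.0 kcal/mol at M06-2X/6-31G(d), 2.4 kcal/mol at PBE0-D3(BJ)/def2-SVP and 5.5 kcal/mol at ωB97X-D/def2-SVP.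

The reaction energy is a separate matter. The calculation at the geometry's own level yields a reaction energy in electronic energy between the separate, relaxed molecules of the two sides at B3LYP-D3(BJ)/def2-SVP in the gas phase that comes to -69.7 kcal/mol. The single points supply a reaction energy in electronic energy between the separate, relaxed molecules of the two sides at M06-2X/6-31G(d)//B3LYP-D3(BJ)/def2-SVP in the gas phase that comes to -78.5 kcal/mol. Next comes a reaction energy in electronic energy between the separate, relaxed molecules of the two sides at PBE0-D3(BJ)/def2-SVP//B3LYP-D3(BJ)/def2-SVP in the gas phase that comes to -78.5 kcal/mol. The remaining level has a reaction energy in electronic energy between the separate, relaxed molecules of the two sides at ωB97X-D/def2-SVP//B3LYP-D3(BJ)/def2-SVP in the gas phase that comes to -78.5 kcal/mol.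

There remain the shifts of the barrier against the geometry's own level, taken in the same order of levels. Going from B3LYP-D3(BJ)/def2-SVP to M06-2X/6-31G(d)//B3LYP-D3(BJ)/def2-SVP, in electronic energy in the gas phase, raises the barrier, counted from the separated molecules, by 1.4 kcal/mol. Going from B3LYP-D3(BJ)/def2-SVP to PBE0-D3(BJ)/def2-SVP//B3LYP-D3(BJ)/def2-SVP, in electronic energy in the gas phase, moves the barrier, counted from the separated molecules, by 0.1 kcal/mol, which counts as about the same. For this one saddle point, going from B3LYP-D3(BJ)/def2-SVP to ωB97X-D/def2-SVP//B3LYP-D3(BJ)/def2-SVP, in electronic energy in the gas phase, raises the barrier, counted from the separated molecules, by 2.9 kcal/mol.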